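`FC(F)(F)[C:6]#[N+:8][O-:7].COC[C:5](C(F)F)=[O:4]`

A trifluoromethyl group stands on C6, and a difluoromethyl group and a methoxymethyl group stand on C5, in the reaction `FC(F)(F)[C:6]#[N+:8][O-:7].COC[C:5](C(F)F)=[O:4]>>COC[C@@:5]1(C(F)F)[O:7][N:8]=[C:6](C(F)(F)F)[O:4]1`.

The step drawn here, read from left to right, is a 1,3-dipolar cycloaddition of a nitrile oxide to a carbonyl group.

What are the two molecules? The nitrile oxide `[O-:7][N+:8]#[C:6]C(F)(F)F` is a linear-drawn chain: C6 carries a triple bond to N8, N8 bears a formal positive charge, and O7, bonded to N8, bears a formal negative charge. The ketone `COC[C:5](=[O:4])C(F)F` has its carbonyl carbon at C5, doubly bonded to O4. The carbon of the difluoromethyl group carries two fluorines and one hydrogen. The methoxymethyl group joins C5 through its methylene carbon, and its ether oxygen stands one atom further out.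

Which bonds change? Two bonds form, each between one atom of the nitrile oxide and one atom of the ketone. C6-O4 forms between the carbon of the nitrile oxide and the carbonyl oxygen. O7-C5 forms between the oxygen of the nitrile oxide and the carbonyl carbon. O4-C5 drops to a single bond. C6-N8 is drawn triple in the nitrile oxide and double in the product.

What does the product look like? In `COC[C@@:5]1(C(F)F)[O:7][N:8]=[C:6](C(F)(F)F)[O:4]1` a ring of five atoms runs through C5, O7, N8, C6 and O4, and no atom bears a formal charge. C5 now holds four different substituents, and the drawing gives this stereocentre one definite configuration.

Every barrier is taken from the separated molecules; one level serves throughout, B3LYP-D3(BJ)/def2-SVP, and the energies are electronic; the structures are the gas-phase ones throughout, and a solvent model is laid on them in single-point calculations.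

This step's barrier stands at 8.6 kcal/mol in the gas phase and at 10.1 kcal/mol in a conductor-like polarizable continuum model of toluene, a shift of +1.5 kcal/mol with the change of medium.

With 72 steps of this class counted, the barrier shifts by a median of +1.5 kcal/mol, in eight of ten steps by +1.2 kcal/mol to +1.9 kcal/mol; this step belongs to those counted and lies within that span.

When a further step of the class is taken up, its barrier in the gas phase plus 1.5 kcal/mol stands for the one in the conductor-like model of toluene, in most cases within 0.4 kcal/mol, the farthest that the span runs from its median; the margin takes up the spread of the shift: how near a continuum model comes to a real solvent is another matter.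

For the step at hand, 8.6 kcal/mol plus 1.5 kcal/mol gives 10.1 kcal/mol, the very value computed in the conductor-like model of toluene, to the tenth; without the 1.5 kcal/mol of the rule the gap is 1.5 kcal/mol.

How often such an estimate holds was counted on some computed cases of the class; for further cases it may hold less often.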